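At the reactant end of the path stand two molecules, and the whole step as drawn is `CC[N+:2](=[CH2:3])[O-:5].c1coc([C:9]#[CH:4])c1>>CC[N:2]1[CH2:3][CH:4]=[C:9](c2ccco2)[O:5]1`. The step drawn here, read from left to right, is a 1,3-dipolar cycloaddition of a nitrone to an alkyne.

In the left-hand molecule, `CC[N+:2](=[CH2:3])[O-:5]`, N2 carries an ethyl group and a formal positive charge. N2 is double-bonded to the methylene carbon C3 and single-bonded to O5, which carries a formal negative charge. In the right-hand molecule, `c1coc([C:9]#[CH:4])c1`, C4 and C9 are joined by a triple bond. C4 is the terminal carbon and holds one hydrogen, while C9 carries a furan ring, attached through the ring carbon next to the ring oxygen.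

The right-hand side of the drawing shows what has to change. C3 must bond to C4, and O5 must bond to C9, so two bonds form. They close a ring of five atoms, N2, C3, C4, C9 and O5, in which N2 and O5 remain bonded to each other. C3-N2 drops to a single bond, and C4-C9 is drawn as a double bond in `CC[N:2]1[CH2:3][CH:4]=[C:9](c2ccco2)[O:5]1`, which carries no formal charges. The ethyl group stays on N2 and the furan ring stays on C9.

For the numbers along the path, unless something else is named, an energy here is an electronic energy at B3LYP-D3(BJ)/def2-SVP in the gas phase and a barrier is counted from the complex of the two partners. In the same way, the bond orders are of Wiberg's kind, in the IAO basis.

The atoms to watch are C3 and C4 on one side, O5 and C9 on the other. In the calculation, 2% into the stretch of the path in which the bonds change, the electronic energy at B3LYP-D3(BJ)/def2-SVP in the gas phase stands at 5.2 kcal/mol above the complex of the two partners; C3-C4 is 2.60 Å long (bond order 0.07), O5-C9 is 2.59 Å long (0.05).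

Where does the transition state lie? On the computed path, the transition state lies at 33% of the stretch of the path in which the bonds change.

How far have the bond changes come there? Judged by how far the bond changes have come at the transition state, 30% on average (under 40% early, over 60% late), the transition state is early; the per cent of the stretch says where it lies on the way, which is another measure.

How high does the energy stand at that saddle point? The computed climb is a 12.0 kcal/mol barrier at B3LYP-D3(BJ)/def2-SVP in the gas phase, in electronic energy, above the complex of the two partners, and beside it stands a 16.7 kcal/mol barrier at ωB97M-V/def2-TZVP//B3LYP-D3(BJ)/def2-SVP in the gas phase, in electronic energy, above the complex of the two partners.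

Which of the two new bonds, C3-C4 or O5-C9, has come further at the transition state? C3-C4 is further along than O5-C9 at the transition state.

Do the two change together or one after the other over the whole stretch? Along the path O5-C9 lags behind C3-C4.

At what point does each reach the midpoint of its change? C3-C4 has made half of its change by 39% of the stretch of the path in which the bonds change, and O5-C9 has made half of its change by 65% of that stretch. The path runs in one stage.

The bonds to look at next are again C3-C4 and O5-C9. Then, 74% into the stretch of the path in which the bonds change, the electronic energy at B3LYP-D3(BJ)/def2-SVP in the gas phase stands at 9.8 kcal/mol below the complex of the two partners; C3-C4 is 1.57 Å long (bond order 0.93), O5-C9 is 1.87 Å long (0.64). The path goes on beyond the point at 74% of that stretch: the energy there is still 33.8 kcal/mol above the minimum at the product end of the path. The computed step comes with a reaction energy of -43.6 kcal/mol at B3LYP-D3(BJ)/def2-SVP in the gas phase, in electronic energy, between the minima at the two ends of the path.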